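`CC(=O)[N-:8]/[N+:4](C)=[N:7]/C.C[Se][CH:1]=[CH2:2]>>C[Se][C@@H:1]1[N:7](C)[N:4](C)[N:8](C(C)=O)[CH2:2]1`

`CC(=O)[N-:8]/[N+:4](C)=[N:7]/C.C1CC1[CH:1]=[CH2:2]>>CC(=O)[N:8]1[N:4](C)[N:7](C)[C@@H:1](C2CC2)[CH2:2]1`

One class holds both reactions shown: taken from left to right as drawn, either one is a 1,3-dipolar cycloaddition of an azimine to an alkene.

The single change between the two reactions is the group on C1: the methylseleno member has a methylseleno group there, attached through selenium, and the cyclopropyl member has a cyclopropyl group, attached through a ring carbon. The left-hand side of each reaction holds two separate molecules. One of them, common to both members, is the azimine, an open chain of the three nitrogen atoms N7, N4 and N8. N7 and N4 each bear a methyl group, and N8 bears an acetyl group. N4 has a formal positive charge, N8 a formal negative charge, and N7-N4 is drawn as a double bond. The other molecule is the alkene, in which C1-C2 is a double bond between the substituted carbon C1 and the methylene end C2. The right-hand side holds one molecule, with a five-membered ring of N7, N4, N8, C2 and C1. It has two bonds that the left-hand side lacks: N7-C1 and N8-C2. C1-C2 drops to a single bond, N7-N4 drops to a single bond, and both formal charges are gone. On both sides, the changed group sits directly on C1, an atom whose bonds change.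

The level B3LYP-D3(BJ)/def2-SVP and the gas phase are common to the four reaction energies; either member's reaction energy is a difference between the separate, relaxed molecules of the two sides: right-hand side less left-hand side; the structures of reactants and products were optimised once, at B3LYP-D3(BJ)/def2-SVP, and their harmonic frequencies come from that level too; lower means further towards the negative; at 1.0 kcal/mol or less apart, two reaction energies are too close to call; each free energy is that of ideal gases at 1 atm and 298.15 K; both reactions join two molecules into one; the entropy lost with the free motion of two molecules enters only the free energy, with a plus sign.

The reaction energies in electronic energy are -49.2 kcal/mol (the methylseleno member) and -48.2 kcal/mol (the cyclopropyl member); with a difference of 1.0 kcal/mol no lower member is named.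

In free energy, -30.5 kcal/mol is computed as the reaction energy of the methylseleno member, -29.0 kcal/mol as that of the cyclopropyl member; the difference comes to 1.5 kcal/mol, and the lower value belongs to the methylseleno member.

The difference, the cyclopropyl member's reaction energy less the methylseleno member's, is what a formal exchange would cost or give: the cyclopropyl member's reaction forwards together with the methylseleno member's backwards.

From electronic energy to free energy, +18.7 kcal/mol is the shift of the methylseleno member's reaction energy and +19.2 kcal/mol that of the cyclopropyl member's; the difference reads +1.0 kcal/mol in electronic energy and +1.5 kcal/mol in free energy and so changes by 0.5 kcal/mol.

Within the class (289 counted pairs from 214 reactions), the median shift of a reaction energy is 19.2 kcal/mol in size, the median change of a difference 0.6 kcal/mol; eight in ten differences change by 1.0 kcal/mol or less; 224 pairs can be ranked in electronic energy, and in free energy the ranking is unchanged in 208, reversed in none and lost, as too close, in 16; this pair is one of the pairs counted for the class.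

If a further pair from the class is to be judged, the difference in electronic energy is kept as the estimate in free energy, with 1.0 kcal/mol either way covering eight cases out of ten; the ranking is kept in 208 of 224 ranked pairs; for a single reaction energy the median shift is 19.2 kcal/mol: at least twice a difference's 0.6 kcal/mol; what is measured is the change of the kind of energy, not the error of the harmonic treatment.

Held against that rule, this pair's difference changes by 0.5 kcal/mol, within the rule's 1.0 kcal/mol; and a ranking is possible in free energy (the methylseleno member lower) but not in electronic energy.

How often such an estimate holds was counted on some computed cases of the class; for further cases it may hold less often.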